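In `C[CH:3]([C:5]#N)[C-:1]=[NH2+:6]>>C/[CH:3]=[C:1](/[C:5]#N)[NH2:6]` the bond to make is C1-C5 and the bond to break is C3-C5. Sorted by what happens to the bonds, this step stands with steps that start from one molecule, from a public data set, recomputed alike, in which likewise a carbon-carbon bond forms, a carbon-carbon bond breaks, a carbon-carbon single bond becomes a double bond and a carbon-nitrogen double bond becomes a single bond. Membership goes by the changing bonds and by which of them share an atom, not by what else the molecule bears; the largest member has 10 non-hydrogen atoms. The reactant is one small open-chain molecule with six non-hydrogen atoms and a pair of opposite formal charges. C3 carries a methyl group, one hydrogen and the cyano group, whose carbon is C5, and its fourth bond goes to C1. C1 carries the formal negative charge and has two bonds to other atoms as drawn: a single bond to C3 and a double bond to N6. N6 carries the formal positive charge and two hydrogens. The cyano group changes place: its carbon C5 leaves C3 and ends up on C1. At the saddle point C1, C3 and C5 form a ring of three atoms, and N6 lies outside it. C1-N6 drops to a single bond and C1-C3 rises to a double bond. The product is an uncharged open chain with a new double bond between C1 and C3, where C1 now bears the cyano group and an amino group, and C3 bears the methyl group and its hydrogen. Electronic energies in the gas phase, barriers from the minimum at the reactant end of the path; both levels on geometries from B3LYP-D3(BJ)/def2-SVP. From B3LYP/def2-SVP to B3LYP-D3(BJ)/def2-SVP this step's barrier goes from 31.7 kcal/mol to 31.9 kcal/mol: by +0.2 kcal/mol. Among the 137 steps of its class computed alike the median move is +0.2 kcal/mol; between -0.4 kcal/mol and +0.6 kcal/mol lie eight of ten: this step lies inside that span. In the median the class hardly moves, by +0.2 kcal/mol: what matters is the allowance; for a next step computed alike expect the barrier at B3LYP-D3(BJ)/def2-SVP within 0.6 kcal/mol of its barrier at B3LYP/def2-SVP plus the class's median: it held in eight of ten or more of these steps. If nothing is added, this step's barrier at B3LYP/def2-SVP is 0.2 kcal/mol off the one at B3LYP-D3(BJ)/def2-SVP; once the median is added the distance is 0.0 kcal/mol (the sum: 31.9 kcal/mol): within the allowance. This step is one of the 137 steps counted.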